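Here is what the forecaster saw: `F/[CH:2]=[CH:8]/[CH:4]=[CH2:9].c1cc(C[CH:5]=[O:7])ccn1>>F[C@H:2]1[CH:8]=[CH:4][CH2:9][O:7][C@@H:5]1Cc1ccncc1`. Its first thought was that a plain aldehyde carbonyl should be a sluggish dienophile.

The step drawn here, read from left to right, is a hetero-Diels-Alder reaction of a diene with a heterodienophile. Partner A is `[CH2:9]=[CH:4]/[CH:8]=[CH:2]/F`, which bears C2, C4, C8 and C9, and partner B is `[O:7]=[CH:5]Cc1ccncc1`, which bears C5 and O7. The drawing settles the atoms. C2 carries the fluorine, C9 is the methylene end of the chain, and C5 is the carbonyl carbon, joined to the arm that leads to the pyridine ring. Two bonds form, C2-C5 and C9-O7. C8-C4 rises to a double bond, and C2-C8, C4-C9 and C5-O7 each drop to a single bond. The product is a six-membered ring that holds one oxygen.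

What in these structures could decide the height of the climb? The forecaster reasoned that an alkyl arm would leave the carbonyl not especially electrophilic. It thought that the fluorine would shift orbital weight away from C2 and toward C9. Since C5 has to bond to C2, the electronic match should be imperfect and the barrier should be pushed up. With no acid to polarise the carbonyl, that barrier should get no relief.

What of the two new bonds? The forecaster expected them to form unevenly. It reasoned that the carbonyl carbon would be the electrophilic site and that carbon-carbon overlap would develop sooner. The C2-C5 distance should therefore be the shorter and the C9-O7 distance the longer. The pull of the fluorine toward C9 should shrink that difference somewhat. The forecaster concluded that the transition state would be central, with both new bonds partly formed.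

What has to be known before anything else is the height of the climb. The setting, unless another is named: electronic energy, ωB97M-V/def2-TZVP//B3LYP-D3(BJ)/def2-SVP, the gas phase, with a barrier measured from the separated molecules. With the saddle point and the minima on both sides kept as optimised at B3LYP-D3(BJ)/def2-SVP, the barrier in electronic energy above the separated molecules in the gas phase comes to 18.2 kcal/mol at B3LYP-D3(BJ)/def2-SVP, 22.8 kcal/mol at M06-2X/6-311+G(d,p), 16.7 kcal/mol at PBE0-D3(BJ)/def2-SVP, 26.0 kcal/mol at ωB97X-D/def2-TZVP and 24.5 kcal/mol at ωB97M-V/def2-TZVP. The blind forecast of 33.0 kcal/mol for the barrier in electronic energy above the separated molecules at ωB97M-V/def2-TZVP//B3LYP-D3(BJ)/def2-SVP in the gas phase proved 8.5 kcal/mol too high.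

And where does the product lie relative to the start? The calculation gives a reaction energy of -30.1 kcal/mol between the separate, relaxed molecules of the two sides, in electronic energy at ωB97M-V/def2-TZVP//B3LYP-D3(BJ)/def2-SVP in the gas phase.

What has to be paid for the climb, and by which molecule? The saddle point can be taken apart into two distorted partners and the interaction between them. The 26.9 kcal/mol of electronic energy to distort partner A, the 13.7 kcal/mol of electronic energy to distort partner B and the electronic interaction energy of -22.4 kcal/mol between them add up to the barrier of 18.2 kcal/mol in electronic energy above the separated molecules at B3LYP-D3(BJ)/def2-SVP in the gas phase. The electronic distortion energy of partner A at B3LYP-D3(BJ)/def2-SVP in the gas phase, 26.9 kcal/mol, is larger than that of partner B, 13.7 kcal/mol.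

Which pair of frontier orbitals lies closer in energy? The gap from the HOMO of partner A to the LUMO of partner B at B3LYP-D3(BJ)/def2-SVP, 5.4 eV, is smaller than the gap from the HOMO of partner B to the LUMO of partner A at B3LYP-D3(BJ)/def2-SVP, 6.0 eV.

Next comes the geometry, and each forming bond has to be looked at on its own. The optimised saddle point has a single imaginary frequency of 559i cm-1. What separates C2 from C5 there? The structure has a C2-C5 distance of 2.05 Å at the transition state. The forecast of 2.12 Å for C2-C5 proved 0.07 Å too long, which counts as a hit.

At the oxygen end of the ring being closed, the calculation finds a C9-O7 distance of 2.03 Å. The forecast of 2.22 Å for C9-O7 proved 0.19 Å too long.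

How is the motion across the saddle shared out? Of the stretching of the two forming bonds in the imaginary mode, C2-C5 makes up 61%.

Distances need a second measure beside them. Bond orders are Wiberg bond orders in the IAO basis and charges are IAO charges, at B3LYP-D3(BJ)/def2-SVP. Has charge moved from one molecule to the other by this point? Partner A has given up 0.21 e of charge at the transition state, and partner B has taken up 0.21 e of charge at the transition state. Where on the atoms can that be seen? The path takes the carbonyl carbon from C5 with a charge of 0.27 e at the reactant end of the path to C5 with a charge of 0.15 e at the transition state. At the methylene end it leads from C9 with a charge of -0.28 e at the reactant end of the path to C9 with a charge of -0.13 e at the transition state.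

How far has each bond come? The computed structure has a bond order of 0.45 for C2-C5 and a bond order of 0.35 for C9-O7. The carbonyl group shows a bond order of 1.44 for C5-O7. Along the chain of partner A stand a bond order of 1.38 for C2-C8, a bond order of 1.42 for C8-C4 and a bond order of 1.47 for C4-C9.

Where does that put each forming bond on its way to the product? C2-C5 stands at 46% of its change in bond order, and C9-O7 stands at 36% of its change in bond order. On average the two forming bonds stand at 41% of their change in bond order. On the look of the saddle point, the blind forecast that the transition state would be central holds: this is a central transition state.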